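Take the drawing and look at which groups sit on or next to the atoms that react: `C[C@@H:4]1[CH:8]=[C:1](C(F)(F)F)[CH2:7][C:9](=O)[O:6]1>>C/[CH:4]=[CH:8]\[C:1](C(F)(F)F)=[CH2:7].O=[C:9]=[O:6]`. The step drawn here, read from left to right, is a retro-hetero-Diels-Alder loss of carbon dioxide from a 3,6-dihydro-2-pyranone to a diene. What sits at those atoms, then? C4 carries a methyl group and is the one stereocentre of the reactant. C7 is a methylene carbon, and its neighbour C1 bears the trifluoromethyl group. C9 is the carbonyl carbon of the ester group, and O6 is the oxygen of that group which lies in the ring.

What are the molecules? On the left you have one: a six-membered ring with a single oxygen atom in it. On the right you have two: an open-chain diene, with its methyl and trifluoromethyl groups, and carbon dioxide.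

Which bonds are gone? Two break, C7-C9 and C4-O6, and these are the two bonds that tie the C9-O6 unit into the ring. Does a bond form between atoms that stood apart in the reactant? No, it does not. On the product side, C7-C1 rises to a double bond, as does C8-C4, while C1-C8 drops to a single bond. C7 is now the methylene end of the diene. O6-C9 also rises to a double bond, which gives carbon dioxide its second carbon-oxygen double bond. And what becomes of the stereocentre at C4? It is gone, and the drawing gives the new C8-C4 double bond cis geometry.

Geometries, harmonic frequencies and energies are all computed at B3LYP-D3(BJ)/def2-SVP in the gas phase; throughout this class one molecule becomes two; for both reaction energies the reactant side's energy is taken off the product side's: a difference between the separate, relaxed molecules of the two sides; 298.15 K, every species an ideal gas at 1 atm. The correction of this step is -14.3 kcal/mol: its reaction energy is 6.4 kcal/mol in electronic energy and -7.9 kcal/mol in free energy. -12.0 kcal/mol is the entropy term by itself: splitting one molecule into two trades vibration for translation and rotation; zero-point energy and thermal enthalpy make up the other -2.3 kcal/mol of the correction. Class aside, over 8,144 computed steps in which one molecule becomes two, none larger than 24 non-hydrogen atoms, the corrections have their median at -15.1 kcal/mol; -17.1 kcal/mol to -13.3 kcal/mol holds four in five; so a step of no known class is estimated by its electronic reaction energy less 15.1 kcal/mol, with 2.0 kcal/mol as the margin. That margin comes from the steps counted, most of which lose a small molecule, and does not hold for every class: many steps that split a molecule take off about 18 kcal/mol. Narrowed to this class (492 counted steps) the median correction is -14.5 kcal/mol and four in five fall between -15.2 kcal/mol and -13.7 kcal/mol; this step lies inside that range. For a further step of the class: take 14.5 kcal/mol off its electronic reaction energy to obtain the one in free energy; margin 0.8 kcal/mol, that range's farthest reach from its median; the two margins come from how far the corrections scatter; the error of the level itself is in neither. On this step the coarser rule gives -8.7 kcal/mol against -7.9 kcal/mol computed: 0.8 kcal/mol apart, inside the coarser rule's margin of 2.0 kcal/mol. The class's rule on this step: 6.4 kcal/mol less 14.5 kcal/mol gives -8.1 kcal/mol, 0.2 kcal/mol from the computed -7.9 kcal/mol, inside the class's margin of 0.8 kcal/mol; here the class's rule comes nearer.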